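Which groups sit on the reacting atoms, and which sit next to them? The drawing answers that: `Cc1cc(-c2ccccc2)c[c:5]([N:7]=[N+:2]=[N-:6])[n:4]1>>Cc1cc(-c2ccccc2)c[c:5]2[n:7][n:2][n:6][n:4]12`. The starting molecule is built on a six-membered ring holding a single nitrogen. That nitrogen is N4. Its neighbour C5 carries the azide chain N7, N2, N6, and the other neighbour of N4 carries a methyl group. The phenyl group stands on the ring carbon across from N4 and touches no reacting atom. As drawn, N2 bears a positive formal charge, N6 bears a negative one, and N4 bears none.

As drawn, from left to right, this step is an azide-tetrazole ring closure. The new bond is N4-N6. The product has a five-membered ring fused to the six-membered ring.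

What has to be known before anything can be said about this step? How high is the saddle point on the way to N4-N6, where does the product lie against the reactant, and how much of each number depends on the level of theory? The saddle point and the minima on both sides were optimised at B3LYP-D3(BJ)/def2-SVP, and every other level here is a single point on those geometries. Here the level is B3LYP-D3(BJ)/def2-SVP in the gas phase, energies are told in electronic energy and a barrier is measured from the reactant at its lowest located minimum, save where something else is named.

Reaching the saddle point costs a 19.7 kcal/mol barrier in electronic energy above the reactant at its lowest located minimum at B3LYP-D3(BJ)/def2-SVP in the gas phase. Does that number belong to one level alone? A single point on the same structures gives a 20.5 kcal/mol barrier in electronic energy above the reactant at its lowest located minimum at M06-2X/6-31G(d)//B3LYP-D3(BJ)/def2-SVP in the gas phase. The remaining single point gives a 19.5 kcal/mol barrier in electronic energy above the reactant at its lowest located minimum at ωB97M-V/def2-TZVP//B3LYP-D3(BJ)/def2-SVP in the gas phase.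

And the product end of the step? The optimised structures carry a -0.7 kcal/mol reaction energy in electronic energy between the reactant and the product, each at its lowest located minimum at B3LYP-D3(BJ)/def2-SVP in the gas phase. The first single point brings a -7.0 kcal/mol reaction energy in electronic energy between the reactant and the product, each at its lowest located minimum at M06-2X/6-31G(d)//B3LYP-D3(BJ)/def2-SVP in the gas phase. The second brings a -5.8 kcal/mol reaction energy in electronic energy between the reactant and the product, each at its lowest located minimum at ωB97M-V/def2-TZVP//B3LYP-D3(BJ)/def2-SVP in the gas phase.

A sceptic still has to ask how far apart the barriers lie, level by level. From B3LYP-D3(BJ)/def2-SVP to M06-2X/6-31G(d)//B3LYP-D3(BJ)/def2-SVP the barrier, counted from the reactant at its lowest located minimum, moves by 0.8 kcal/mol: the two values count as about the same; both barriers are in electronic energy in the gas phase. The same question goes to the last level. From B3LYP-D3(BJ)/def2-SVP to ωB97M-V/def2-TZVP//B3LYP-D3(BJ)/def2-SVP the barrier, counted from the reactant at its lowest located minimum, moves by 0.2 kcal/mol: the two values count as about the same; both barriers are in electronic energy in the gas phase.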